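In `[CH2:3]=[N+:8]=[N-:6].FC(F)[C:9]#[CH:5]>>FC(F)[C:9]1=[CH:5][CH2:3][N:8]=[N:6]1`, C3-C5 and N6-C9 are the two bonds that form, while C3-N8 drops to a single bond and C5-C9 drops to a double bond; no bond breaks outright. One molecule is diazomethane: C3 carries two hydrogens and is doubly bonded to the central nitrogen N8, which bears the formal positive charge, and N8 is doubly bonded to the terminal nitrogen N6, which bears the formal negative charge. The other molecule is an alkyne with a triple bond between C5 and C9. C5 is the terminal carbon and carries one hydrogen, and C9 carries a difluoromethyl group. The product holds a new ring of five atoms, C3, N8, N6, C9 and C5, and has no formal charges. C3 is now a saturated ring carbon, bound to N8, C5 and its two hydrogens, and N6 now has C9 as a neighbour. For this reaction's class there is a card (a summary in numbers, counted over reactions of one class), made from 48 reactions that we computed ourselves; as drawn, each is a 1,3-dipolar cycloaddition of a diazo compound to an alkyne; without exception they pair a diazo compound with a terminal alkyne; of each the card counts the path that bonds the substituted carbon of the alkyne to the nitrogen end of the dipole. From one of the card's reactions to the next the group on the diazo carbon and the group on the triple bond change; nothing else that is drawn differs among them. At ωB97M-V/def2-TZVP//B3LYP-D3(BJ)/def2-SVP in the gas phase, all energies are electronic; a barrier counts from the separated molecules. With 15.1 kcal/mol as their median, eight of ten of the card's barriers fall between 11.1 kcal/mol and 18.4 kcal/mol. With each member left out in turn, the median of the others misses its barrier by 2.2 kcal/mol on the mean and comes within two kcal/mol for 44% of them. The card's estimate for this reaction, made without it, comes to 15.2 kcal/mol. This reaction's own calculation finds a barrier of 12.8 kcal/mol. Of the card's barriers eight in ten fill a range, and this one lies inside it. The estimate missed by 2.4 kcal/mol, too high; that is about as large as the card's mean error of 2.2 kcal/mol. At the saddle point, C3-C5: between 2.15 Å and 2.25 Å in eight of ten of the card's reactions, 2.21 Å by the card's estimate, 2.22 Å in the calculation; N6-C9: between 2.30 Å and 2.54 Å in eight of ten of the card's reactions, 2.38 Å by the card's estimate, 2.40 Å in the calculation.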